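Which groups sit at the reacting atoms of `CC(C)(C)[N+:6](=[CH2:4])[O-:9].Cl[C:3]#[CH:5]>>CC(C)(C)[N:6]1[CH2:4][CH:5]=[C:3](Cl)[O:9]1`? On the left stands the nitrone `CC(C)(C)[N+:6](=[CH2:4])[O-:9]`, with a tert-butyl group and the oxygen O9 on N6. Its carbon C4 is a methylene end that bears two hydrogens and no other group. Beside it stands the alkyne `Cl[C:3]#[CH:5]`, with chlorine on C3 and one hydrogen on C5.

The step drawn here, read from left to right, is a 1,3-dipolar cycloaddition of a nitrone to an alkyne.

Where do the formal charges lie in the reactants? In the nitrone, N6 carries a positive formal charge and O9 a negative one. The alkyne carries none, and neither does the product `CC(C)(C)[N:6]1[CH2:4][CH:5]=[C:3](Cl)[O:9]1`.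

Which atoms are joined? The methylene end C4 bonds to C5, the alkyne carbon that bears hydrogen. The oxygen O9 bonds to C3, the alkyne carbon that bears chlorine. Two bonds form in this step, C4-C5 and O9-C3, and no bond breaks as drawn.

What becomes of the multiple bonds of the reactants? In the nitrone, C4-N6 drops to a single bond. In the alkyne, the triple bond C5-C3 drops to a double bond. The bond N6-O9 is drawn single on both sides.

What does the product look like as drawn? It holds a five-membered ring, and going round it one meets N6, C4, C5, C3 and O9. C4 is now a ring methylene between N6 and C5. C5 still bears its hydrogen and is joined by the double bond to C3. C3 bears the chlorine and is also bonded to the ring oxygen O9. The tert-butyl group stays on N6, which has three single bonds, to that group, to C4 and to O9.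

What do the reacting atoms form between these two structures? At the saddle point, C4, N6, O9, C3 and C5 form a ring of five atoms.

At B3LYP-D3(BJ)/def2-SVP in the gas phase: electronic energies, counted from the complex of the two partners; a bond's progress is the share made of its change in Wiberg bond order between the path's two ends.

The step has a barrier of 12.0 kcal/mol and a reaction energy of -49.6 kcal/mol.

The saddle point has C4-C5 at 2.24 Å (bond order 0.32) and O9-C3 at 2.13 Å (bond order 0.29).

At the saddle point the two forming bonds have come 29% of their way on the mean; its class, 223 steps computed alike, has a median of 31%, with eight of ten from 28% to 33%: this step lies at the lower edge of that span, within a point of its end.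

Of these steps the half with a reaction energy of -43.3 kcal/mol or under has its saddle points at a median of 29%, the other half at 32%: in this class the bonds have come less far at the saddle points of the more downhill steps; this step is of the more downhill half.

Three classes, computed alike and ordered by their median reaction energies, each with that median and, behind it, the median of how far the bonds have come at its saddle points: this step's class, 223 steps: -43.3 kcal/mol, 31%; a propargyl Claisen-type [3,3]-sigmatropic rearrangement to an allene, 120 steps: -24.9 kcal/mol, 38%; a cheletropic loss of carbon monoxide from a cyclic ketone to a diene, 333 steps: +28.4 kcal/mol, 58%.

Eight of ten or more of the steps of this step's class keep within 3 points of its median; allow for as much on a next step of the class; less far the more downhill that next step is.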